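What could the forecaster see, and what was hidden from it? It saw the open chain `N=[C:6]=[N:3]/[CH:5]=[CH:8]/N`, the four-membered ring `[H]/N=[C:6]1\[N:3]=[CH:5][CH:8]1N`, and the list of bonds that change. It saw no energy, no distance and no bond order.

The drawn structures already say a good deal. C8-C6 forms, so a ring of four atoms closes through C6, N3, C5 and C8. C8 carries an amino group. C6 sits between two nitrogen atoms, and one of them ends up outside the ring as an imino group.

How did the forecaster get from there to a barrier? The forecaster mistakenly reasoned that the amino group should make C8 a nucleophilic carbon, when such a donor in fact makes the far alkene carbon, C5, nucleophilic. It reasoned that C6 should be electrophilic, since both neighbouring nitrogen atoms could take up developing negative charge. The forecaster expected this supposed pairing to ease the closure. It thought that building the small ring would push the cost the other way, and it guessed a barrier that balanced the two influences.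

Where would the saddle point lie? The forecaster assumed that the step should cost some energy or come out near even, so it expected a late transition state. For the new bond it guessed a distance of the kind it held to be usual for closures to small rings, and it expected the polar character to stretch that value slightly.

Now to what has to be known. The first question is geometric: how close are the two carbon atoms at the top of the path? The calculation gives a C8-C6 distance of 2.05 Å at the transition state, and beyond it a C8-C6 distance of 1.55 Å at the product end of the path. The saddle point carries a single imaginary frequency of 671i cm-1, and the path has a single stage.

How much bond is there at that distance? A convention is needed here: by bond order is meant the Wiberg bond order in the IAO basis, by charge the IAO charge, at B3LYP-D3(BJ)/def2-SVP. The calculation then gives C8-C6 with a bond order of 0.42 at the transition state, and C8-C6 stands at 43% of its change in bond order. Around the ring it finds C5-C8 with a bond order of 1.28, C5-N3 with a bond order of 1.46 and N3-C6 with a bond order of 1.37.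

What do the charges on the two joining carbon atoms look like? The calculation puts -0.04 e on C8 at the reactant end of the path and 0.31 e on C6. At the top of the path it puts -0.09 e on C8 at the transition state and 0.25 e on C6.

Only now does the energy come into question, and it too needs a convention: the level is ωB97M-V/def2-TZVP//B3LYP-D3(BJ)/def2-SVP in the gas phase and the energies are given in electronic energy, unless something else is named; a barrier is counted from the minimum at the reactant end of the path. How high is the climb? By the calculation, the same saddle point gives a barrier in electronic energy above the minimum at the reactant end of the path in the gas phase of 42.5 kcal/mol at B3LYP-D3(BJ)/def2-SVP, 40.9 kcal/mol at M06-2X/def2-TZVP and 38.1 kcal/mol at ωB97M-V/def2-TZVP. And where does the ring end up relative to the chain? The calculation gives a reaction energy of 10.0 kcal/mol in electronic energy between the minima at the two ends of the path at ωB97M-V/def2-TZVP//B3LYP-D3(BJ)/def2-SVP in the gas phase.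

That leaves the guesses, one at a time. On the length of the new bond: the blind forecast of 2.05 Å for C8-C6 at the transition state came out exactly right, which counts as a hit. On the place of the saddle point along the path: the blind forecast that the transition state would be late does not hold: this is a central transition state. On the height of the climb: the blind forecast of 28.0 kcal/mol for the barrier in electronic energy above the minimum at the reactant end of the path at ωB97M-V/def2-TZVP//B3LYP-D3(BJ)/def2-SVP in the gas phase came out 10.1 kcal/mol too low.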